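Start with what hangs on the reacting atoms in `CC[N+:9](=[CH2:8])[O-:5].C/[CH:1]=[N:3]/C>>CC[N:9]1[CH2:8][N:3](C)[C@H:1](C)[O:5]1`. As drawn, from left to right, this step is a 1,3-dipolar cycloaddition of a nitrone to an imine. In the nitrone, `CC[N+:9](=[CH2:8])[O-:5]`, C8 is a bare methylene end: two hydrogens and a double bond to N9, nothing else. N9 carries the ethyl group and a formal plus charge. O5 is bonded to N9 by a single bond, carries a formal minus charge and has no other substituent. So the three-atom unit C8, N9, O5 has a carbon at one terminus and an oxygen at the other. In the imine, `C/[CH:1]=[N:3]/C`, C1 bears one methyl group and one hydrogen, N3 bears one methyl group, and a double bond joins C1 and N3. Neither partner has a ring, and the only groups beside the reacting atoms are alkyl groups: no aryl group, no carbonyl group. The drawing pairs C8 with N3 and O5 with C1. Two bonds form, C8-N3 and O5-C1. C8-N9 drops to a single bond, and N3-C1 drops to a single bond. In the calculation, the reacting atoms C8, N3, C1, O5 and N9 form a ring of five atoms at the saddle point, and the transition state is exo. What is new in `CC[N:9]1[CH2:8][N:3](C)[C@H:1](C)[O:5]1` is a neutral five-membered ring with no formal charges: C8 is now a methylene between two nitrogens, and C1 is a stereocentre bearing methyl, hydrogen, N3 and O5. Barriers from the separated molecules, in electronic energy, in the gas phase, on geometries optimised at B3LYP-D3(BJ)/def2-SVP. This step's barrier reads 6.2 kcal/mol at B3LYP-D3(BJ)/def2-SVP and 10.2 kcal/mol at ωB97M-V/def2-TZVP, a move by +4.0 kcal/mol. Of its class 56 steps are computed alike: for them that move has a median of +3.3 kcal/mol, and eight of ten lie between +2.1 kcal/mol and +4.5 kcal/mol: this step lies inside that span. For a next step of this class computed alike: add the class's median to the barrier at B3LYP-D3(BJ)/def2-SVP and allow for 1.2 kcal/mol: in eight of ten or more of these steps the sum lay that near the barrier at ωB97M-V/def2-TZVP. This step's own sum, 9.5 kcal/mol, misses its barrier at ωB97M-V/def2-TZVP by 0.7 kcal/mol: within the allowance; taken as it is, the barrier at B3LYP-D3(BJ)/def2-SVP misses that at ωB97M-V/def2-TZVP by 4.0 kcal/mol; this step is itself among the 56 steps counted.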